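Which groups sit on the reacting atoms of this step, `C[C@H:2]([OH:3])[C@@H:5](N)O>>N[CH2:5]O.C[CH:2]=[O:3]`? On the left stands one molecule, a chain of three carbons that bears two hydroxyl groups and an amino group. C2 is the middle carbon of the chain: it carries a methyl group, one unnamed hydrogen and the hydroxyl group O3-H3. C5 is the end of the chain: it carries the amino group, the other hydroxyl group and one unnamed hydrogen. C2 and C5 are both stereocentres as drawn, and a single bond joins them.

Steps of two public data sets, computed anew, with the same pattern of forming, breaking and order-changing bonds between the same elements make up its class.

Which bonds change here? The O3-H3 bond breaks and the C5-H3 bond forms, so H3 passes from oxygen to carbon. The C5-C2 bond breaks, and the chain comes apart into two molecules. C2-O3 rises to a double bond.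

How are the atoms of this change linked in the reactant? O3 is bonded to C2, and C2 is bonded to C5, so H3 starts two bonds away from C2 and three bonds away from C5. At the saddle point, C2, O3, H3 and C5 form a ring of four atoms.

Which groups stay as they are? The methyl group on C2, and the amino and hydroxyl groups on C5, keep their bonds to those carbons on both sides of the arrow. None of these bonds is among those that change.

What is new in the products? They are acetaldehyde, `C[CH:2]=[O:3]`, and aminomethanol, `N[CH2:5]O`. C2 now bears a carbonyl oxygen, and C5 bears the former H3 where C2 stood, which gives it two hydrogens. Neither product has a stereocentre as drawn.

Electronic energies in the gas phase, barriers from the minimum at the reactant end of the path; both levels on geometries from B3LYP-D3(BJ)/def2-SVP.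

The barrier of this step: 95.2 kcal/mol at M06-2X/def2-TZVP; 95.0 kcal/mol at ωB97M-V/def2-TZVP; the move, -0.2 kcal/mol.

Among the 194 steps of its class computed alike the median move is -0.3 kcal/mol; between -1.2 kcal/mol and 0.0 kcal/mol lie eight of ten: this step lies inside that span.

The class's median move, -0.3 kcal/mol, is small: what counts on a next step of this class computed alike is the allowance: the barrier at M06-2X/def2-TZVP with the median added came within 0.9 kcal/mol of the barrier at ωB97M-V/def2-TZVP in eight of ten or more of these steps.

For this step too the sum came within the allowance: 94.9 kcal/mol, 0.1 kcal/mol from its barrier at ωB97M-V/def2-TZVP; without the median added the miss is 0.2 kcal/mol; this step is one of the 194 steps counted.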